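`c1ccc([N-:5][N+:1]#[CH:4])cc1.CN(C)[C:8]#[N:3]`

Bonds to make: C4-N3 and N5-C8, in `c1ccc([N-:5][N+:1]#[CH:4])cc1.CN(C)[C:8]#[N:3]>>CN(C)[c:8]1[n:5](-c2ccccc2)[n:1][cH:4][n:3]1`. No bond is drawn as breaking. The product carries a five-membered ring. As drawn, from left to right, this step is a 1,3-dipolar cycloaddition of a nitrile imine to a nitrile. Partner A is `[CH:4]#[N+:1][N-:5]c1ccccc1`, which bears N1, C4 and N5, and partner B is `CN(C)[C:8]#[N:3]`, which bears N3 and C8.

In partner A, N5 bears the negative formal charge and the phenyl group, and N1, with the positive formal charge, links N5 to C4, which carries one hydrogen. In partner B, C8 bears the dimethylamino group and N3 is the open end of the triple bond. Open questions for later me: do the two new bonds grow at one pace, or does one come first? Which partner gives electrons? What does it cost to bend each partner? How high is the climb, and where does the step end?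

Start at the saddle point, where the reacting atoms form a ring of five atoms. The optimised structure has C4-N3 at 1.97 Å and N5-C8 at 2.77 Å at the transition state. For comparison, the product end of the path has a C4-N3 distance of 1.36 Å at the product end of the path and an N5-C8 distance of 1.38 Å. The saddle point also has a single imaginary frequency of 373i cm-1, and C4-N3 makes up 92% of the stretching of the two forming bonds in the imaginary mode.

Now the bonding, with one convention to keep straight: bond orders are Wiberg bond orders in the IAO basis and charges are IAO charges, at B3LYP-D3(BJ)/def2-SVP. How far has each new bond come? C4-N3 has made 27% of its change in bond order at the transition state, and N5-C8 has made 6% of its change in bond order. Among the bonds already drawn in the partners stand N1-N5 with a bond order of 1.34, C4-N1 with a bond order of 2.07 and N3-C8 with a bond order of 2.53. As for the sequence, along the path N5-C8 lags behind C4-N3. Where on the path are we? The saddle point is early. And the overall shape of the path? The path runs in two stages through a single transition state, with no minimum between them.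

Back to the electrons. Which way do the frontier orbitals point? The gap from the HOMO of partner B to the LUMO of partner A at B3LYP-D3(BJ)/def2-SVP, 5.2 eV, is smaller than the gap from the HOMO of partner A to the LUMO of partner B at B3LYP-D3(BJ)/def2-SVP, 6.9 eV. On the atoms of partner B, the calculation has N3 with a charge of -0.35 e at the reactant end of the path and N3 with a charge of -0.27 e at the transition state. On partner A, the atom to watch is N5, with N5 with a charge of -0.25 e at the reactant end of the path and N5 with a charge of -0.33 e at the transition state.

Energies come last. Unless something else is named, an energy here is an electronic energy at ωB97M-V/def2-TZVP on geometries from B3LYP-D3(BJ)/def2-SVP in the gas phase, and a barrier is counted from the complex of the two partners. What does bending each partner into shape cost? The electronic distortion energy of partner B at B3LYP-D3(BJ)/def2-SVP in the gas phase, 1.1 kcal/mol, is smaller than that of partner A, 16.0 kcal/mol. Next to these costs comes an electronic interaction energy of -16.2 kcal/mol between the two distorted partners at the transition state at B3LYP-D3(BJ)/def2-SVP in the gas phase. How high is the climb, then? The calculation arrives at a barrier of 13.5 kcal/mol in electronic energy above the complex of the two partners at ωB97M-V/def2-TZVP//B3LYP-D3(BJ)/def2-SVP in the gas phase. The step ends with a -76.2 kcal/mol reaction energy in electronic energy between the minima at the two ends of the path at ωB97M-V/def2-TZVP//B3LYP-D3(BJ)/def2-SVP in the gas phase.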